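Bonds to make and break, by atom label, start from this drawing: `C=C[C:7](=O)[O:8][CH:2](C)[O:3]O>>C[CH:2]=[O:8].C=C[C:7](=O)[O:3]O`. What changes in this step is this: a carbon-oxygen bond forms, two carbon-oxygen bonds break and a carbon-oxygen single bond becomes a double bond; the class of this step holds steps that start from one molecule, taken from two public data sets and computed anew, that share one pattern of such changes with it. Membership goes by the changing bonds and by which of them share an atom, not by what else the molecule bears; the largest member has 10 non-hydrogen atoms.

C7-O3 forms, C7-O8 breaks, C2-O3 breaks, and C2-O8 rises to a double bond. The single molecule on the left is an ester of acrylic acid that also carries a hydroperoxide group. C7 is the carbonyl carbon of that ester: it bears the doubly bonded oxygen, the vinyl group and O8. O8 is the ester oxygen and joins C7 to C2. C2 has four partners: O8, O3, a methyl group and one hydrogen. O3 is the inner oxygen of the hydroperoxide group, bonded to C2 and to the outer oxygen, which carries the hydrogen. O8 and O3 both sit on C2, and as drawn C7 is bonded to O8 alone. At the saddle point C7, O8, C2 and O3 make up a ring of four atoms. Two molecules stand on the right. One is acetaldehyde, in which O8 is now the carbonyl oxygen on C2. The other is the peroxy acid of acrylic acid, in which C7 now bears O3.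

In this class one molecule passes through the saddle point; level, geometries and harmonic frequencies: B3LYP-D3(BJ)/def2-SVP; an ideal gas, 298.15 K, 1 atm; barriers count from the minimum at the reactant end of the path. Zero-point energy, thermal enthalpy and entropy all change on the way up; the first two changes, and minus the temperature times the third, make the electronic barrier a free energy of activation. This step's barrier is 53.6 kcal/mol in electronic energy and 50.8 kcal/mol in free energy: a correction of -2.8 kcal/mol. -0.2 kcal/mol is the entropy term by itself: translation and nearly all rotation of the single molecule carry through to the saddle point unchanged. In the 110 steps counted for this class the median correction is -2.1 kcal/mol, four in five from -3.4 kcal/mol to -0.9 kcal/mol; this step's correction lies inside that range. The rule to carry over: electronic barrier less 2.1 kcal/mol gives the barrier in free energy, within 1.3 kcal/mol for at least four in five counted steps. What the median correction gives here, 51.5 kcal/mol, misses the computed 50.8 kcal/mol by 0.7 kcal/mol: inside the margin.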